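How far along its path does the saddle point of this step lie, and where does that place it among the steps of its class?

The reactant `C1CC[C:1]([CH3:9])([N+:3](=[O:8])[O-:7])C1` carries two groups on one carbon, C1: a methyl group, whose carbon is C9, and a nitro group, whose nitrogen is N3. C1 bears no hydrogen; its four neighbours are C9, N3 and two ring methylene carbons. The ring of this molecule is a cyclopentane, with five carbon atoms and no further substituent. C9 bears three hydrogens, and H9 is one of them. N3 is drawn with a formal positive charge, a double bond to O8 and a single bond to O7, and O7 holds the formal negative charge. The whole reaction as drawn is `C1CC[C:1]([CH3:9])([N+:3](=[O:8])[O-:7])C1>>C1CC[C:1](=[CH2:9])C1.[N:3](=[O:8])[OH:7]`. The step drawn here, read from left to right, is a five-centre loss of nitrous acid from a nitroalkane.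

One product, `[CH2:9]=[C:1]1CCCC1`, is methylenecyclopentane: the same carbon ring, now with C9 as a methylene end on C1. The other product, `[O:8]=[N:3][OH:7]`, is nitrous acid, in which N3 is bonded to O8 and O7, and O7 bears the former H9. All the atoms of the reactant are found again on the right, divided over the hydrocarbon and the acid.

Setting the two sides against each other gives the changes in bonding. H9-O7 forms, and it is the one new bond of the step. H9-C9 breaks. C1-N3 breaks, so the nitro group leaves the ring carbon and the hydrogen passes from carbon to oxygen. C9-C1 rises to a double bond. That makes one bond that forms and two that break, with the change of order at C9-C1 on top of them. The formal charges on N3 and O7 are absent from the right-hand side, where nitrous acid is drawn neutral. The two hydrogens on C9 other than H9 stay on that carbon, and the four ring carbons other than C1 keep all their bonds as drawn. The atoms H9, O7, N3, C1 and C9 carry every one of these changes.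

How far a bond has come means the share that it has made of its change in Wiberg bond order between the path's two ends; energies are electronic, at B3LYP-D3(BJ)/def2-SVP, in the gas phase, counted from the minimum at the reactant end of the path. The step has a barrier of 41.7 kcal/mol and a reaction energy of +20.1 kcal/mol. The saddle point in numbers: H9-O7 1.30 Å (bond order 0.38), H9-C9 1.33 Å (bond order 0.46) and C1-N3 2.38 Å (bond order 0.16). On the mean the three forming and breaking bonds have come 61% of their way at the saddle point; the 37 steps of its class computed alike show a median of 61%, eight of ten between 60% and 62%: this step lies at that median. Of these steps the half with a reaction energy of +18.9 kcal/mol or under has its saddle points at a median of 61%, the other half at 61%: within a point of each other: in this class the two halves do not part; this step is of the more uphill half. Its class beside two others computed alike, in the order of their median reaction energies; each gives that median and the median of how far the bonds have come at the saddle points: a 1,3-dipolar cycloaddition of a nitrile imine to an imine, 39 steps: -52.4 kcal/mol, 21%; a 1,3-dipolar cycloaddition of a nitrone to a nitrile, 57 steps: -16.6 kcal/mol, 40%; this step's class, 37 steps: +18.9 kcal/mol, 61%. Within one point of the median of this step's class: there lie eight of ten or more of its steps, and so much a next step of the class has to allow for.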